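`FC(F)(F)[C:7]1=[C:9](c2ccc(Cl)cc2)[C@H:6]2CC[C@@H:2]1[C:5]2=[O:8]>>[O+:8]#[C-:5].FC(F)(F)[C:7]1=[CH:2]CC[CH:6]=[C:9]1c1ccc(Cl)cc1`

`FC(F)(F)[C:7]1=[C:9](Br)[C@@H:6]2CC[C@H:2]1[C:5]2=[O:8]>>[O+:8]#[C-:5].FC(F)(F)[C:7]1=[CH:2]CC[CH:6]=[C:9]1Br`

The two reactions shown share their class: either one, taken from left to right as drawn, is a cheletropic loss of carbon monoxide from a cyclic ketone to a diene.

The single change between the two structures is the group on C9: the 4-chlorophenyl member carries a 4-chlorophenyl ring there, the bromo member a bromine atom. On the left-hand side of each reaction stands one bridged ketone. Its carbonyl carbon C5, double-bonded to O8, is a one-carbon bridge between C2 and C6. C2 is bonded to C7, which bears a trifluoromethyl group; C7 is double-bonded to C9, and C9 is bonded to C6. Two methylene groups link C6 back to C2. On the right-hand side stand two molecules: carbon monoxide, made up of C5 and O8, and the diene. The diene is a six-membered ring.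

For both reactions, C6-C5 and C2-C5 break, and C5 leaves the ring. C6-C9 and C7-C2 each rise to a double bond, and C9-C7 drops to a single bond. C5-O8, double on the left-hand side, is a triple bond in carbon monoxide.

The changed group sits on C9 on both sides, on an atom whose bonds change. On the left-hand side C9 is a carbon of the ring double bond; on the right-hand side it is an inner carbon of the diene, double-bonded to C6. Of the two breaking bonds, C6-C5 starts at the neighbour of C9. C2-C5 is further off, with C7 between C9 and C2.

A reaction energy is, for both members, the difference between the separate, relaxed molecules of the two sides, left-hand side subtracted from right-hand side; only the medium changes; the reaction energies stay electronic and at B3LYP-D3(BJ)/def2-SVP; reactants and products keep their gas-phase structures, and the solvent model is applied to these in a single-point calculation; lower means further towards the negative; at 1.0 kcal/mol or less apart, two reaction energies are too close to call.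

For the reaction energy in the gas phase the calculation returns 12.7 kcal/mol for the 4-chlorophenyl member and 11.3 kcal/mol for the bromo member; the difference comes to 1.4 kcal/mol, and the lower value belongs to the bromo member.

In a conductor-like polarizable continuum model of toluene, 13.6 kcal/mol is computed as the reaction energy of the 4-chlorophenyl member, 11.7 kcal/mol as that of the bromo member: the bromo member is lower in reaction energy by 1.9 kcal/mol.

The bromo member's reaction energy less the 4-chlorophenyl member's equals the energy of an exchange on paper, in which the bromo member's reaction runs forwards and the 4-chlorophenyl member's backwards.

Putting the conductor-like model of toluene in place of the gas phase shifts the 4-chlorophenyl member's reaction energy by +0.9 kcal/mol and the bromo member's by +0.4 kcal/mol; the difference was -1.4 kcal/mol and becomes -1.9 kcal/mol: a change of 0.5 kcal/mol.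

For this class the count runs over 320 pairs, which draw on 264 reactions: a pair's difference changes by a median of 0.2 kcal/mol, against 1.3 kcal/mol for a reaction energy alone, both as sizes; in eight pairs out of ten the change is 0.4 kcal/mol or less; of 192 pairs with a lower member in the gas phase, that member is still the lower in the conductor-like model of toluene in 178, the other one in none, and the call is too close in 14; that count includes this pair.

If a further pair from the class is to be judged, the difference in the gas phase is kept as the estimate in the conductor-like model of toluene, with 0.4 kcal/mol either way covering eight cases out of ten; in 178 of the 192 ranked pairs the lower member stays the same; for a single reaction energy the median shift is 1.3 kcal/mol, two times the difference's 0.2 kcal/mol or more; the 0.4 kcal/mol reflects how the differences scatter, not how accurate the continuum model is.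

For this pair the rule is off by 0.5 kcal/mol, a miss outside the 0.4 kcal/mol that covers eight pairs in ten; the ranking is the same both times: the bromo member lies lower in the gas phase and in the conductor-like model of toluene.

How often such an estimate holds was counted on some computed cases of the class; for further cases it may hold less often.

With the geometries unchanged, a better level, ωB97M-V/def2-TZVP, gives gas-phase reaction energies of +8.2 kcal/mol for the 4-chlorophenyl member and +7.2 kcal/mol for the bromo member.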